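Look first at which groups sit on the reacting atoms in this drawing: `CCC[C:5](=[O:7])[N:2](C)[SiH:1](C)C>>CCC/[C:5]([O:7][SiH:1](C)C)=[N:2]\C`. As drawn, from left to right, this step is a 1,3-shift of a silyl group from nitrogen to oxygen.

What is the molecule on the left? It is an amide of butanoic acid with two substituents on its nitrogen. C5 is the carbonyl carbon: it carries the propyl chain, a double bond to O7 and a single bond to N2. N2 has three partners, namely C5, a methyl group and Si1. And what sits on the silicon? Si1 bears two methyl groups and one hydrogen, which makes it a dimethylsilyl group. O7 has C5 as its sole partner on this side.

Now you turn to the right. What stands there? An imidate, an isomer of the amide, with the dimethylsilyl group on oxygen: O7 stands between C5 and Si1, while N2 carries C5 and its methyl group.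

Which bonds must change to get you from one side to the other? Si1-O7 forms and Si1-N2 breaks. Around C5, the drawing shows two further changes: N2-C5 rises to a double bond, and C5-O7 drops to a single bond.

Each reaction energy is taken between the reactant and the product, each at its lowest located minimum; one set of geometries, optimised at B3LYP-D3(BJ)/def2-SVP, serves both levels; the energies are electronic, in the gas phase. For this step the calculation gives a reaction energy of 5.9 kcal/mol at B3LYP-D3(BJ)/def2-SVP and of 3.9 kcal/mol at B3LYP-D3(BJ)/def2-TZVP: the reaction energy shifts by -2.0 kcal/mol. In this class, with 198 steps counted, the median shift is -1.7 kcal/mol, with eight of ten between -2.3 kcal/mol and -1.5 kcal/mol; this step is among those counted and lies inside that span. On a further step of the class, the estimate of the reaction energy at B3LYP-D3(BJ)/def2-TZVP is the value at B3LYP-D3(BJ)/def2-SVP less 1.7 kcal/mol; the margin is 0.6 kcal/mol, that span's farthest reach from its median; the margin is on the shift between the two levels alone, not on how accurate either level is. For this step the rule yields 5.9 kcal/mol less 1.7 kcal/mol, that is 4.2 kcal/mol, against 3.9 kcal/mol at B3LYP-D3(BJ)/def2-TZVP; the difference, 0.3 kcal/mol, is inside the margin.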